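Look at the two reactants as drawn before anything else. The hydrogen member is `C/[CH:3]=[CH:6]\[NH:2][CH:4]=O` and the amino member is `C/[CH:3]=[CH:6]\[NH:2][C:4](N)=O`. In both, N2 carries the carbonyl carbon C4 on one side and the alkene carbon C6 on the other, and C6 is double-bonded to C3, which bears a methyl group. Now set the products beside them: `[H]/[N:2]=[CH:6]/[CH:3](C)[CH:4]=O` and `[H]/[N:2]=[CH:6]/[CH:3](C)[C:4](N)=O`. What has changed between the pictures? C4-C3 forms and N2-C4 breaks, while N2-C6 rises to a double bond and C6-C3 drops to a single bond. The reacting atoms N2, C4, C3 and C6 form a ring of four atoms at the transition state.

Where does the one change sit? Directly on C4, the atom that gives up its bond to N2 and takes a new bond to C3. One member has a hydrogen there, the other an amino group.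

What would you expect from the structures alone? The forecaster reasoned that the amino group would donate into the carbonyl at C4 and stabilise the reactant. It reasoned that this donation would also blunt the electrophilic character of C4 toward C3. The forecaster pictured C4 pyramidalising at the saddle point, and it thought an amino group would resist that more than a hydrogen would. It weighed a counterargument, that the amino group might leave C3 more nucleophilic, but it judged the acceptance at C4 to be the more demanding part. The forecaster therefore expected the hydrogen member to have the lower barrier, by a clear margin.

A word on conventions: unless something else is named, an energy here is an electronic energy at B3LYP-D3/TZVP in the gas phase, and a barrier is counted from the reactant as the data set optimised it on its own. The energies are the RGD1 data set's own, at B3LYP-D3/TZVP; the set assigned each saddle point to its reaction with a trained classifier and reports no path followed from any of them at a DFT level; bond orders and charges are ours, at B3LYP-D3(BJ)/def2-SVP on the data set's geometries. Which member, then? The blind forecast that the hydrogen member would have the lower barrier holds: the barrier in electronic energy at B3LYP-D3/TZVP in the gas phase (above the reactant as the data set optimised it on its own) for the amino member, 71.8 kcal/mol, is higher than that for the hydrogen member, 69.7 kcal/mol. As for the size of the gap, the blind forecast of 4.0 kcal/mol for the gap by which the hydrogen member would lie below the other, both barriers taken in electronic energy at B3LYP-D3/TZVP in the gas phase (above the reactant as the data set optimised it on its own), came out 1.9 kcal/mol too large, which counts as a hit. Set side by side, the barrier in electronic energy at B3LYP-D3/TZVP in the gas phase (above the reactant as the data set optimised it on its own) of the amino member lies 2.1 kcal/mol above that of the hydrogen member.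

Now the two saddle points. The group stands on C4. The bond to ask about next is the breaking one, N2-C4, and the optimised structures tell you that N2-C4 at the transition state of the amino member, 1.60 Å, is shorter than that bond at the transition state of the hydrogen member, 1.64 Å. And the forming bond? Note before you read on that bond orders are Wiberg bond orders in the IAO basis, at B3LYP-D3(BJ)/def2-SVP on the data set's geometries. With that fixed, the two members are about the same in the C4-C3 distance and the mean share of their change in bond order that the two forming and breaking bonds have made, all at the transition state.

How evenly do the bonds change? In the calculation, at the transition state of the hydrogen member, C4-C3 and N2-C4 are about equally far along. Comparing the members on this count, the synchronicity at the transition state of the hydrogen member, 1.00, is larger than that at the transition state of the amino member, 0.88.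

Finally, look at the product side of each step: the reaction energy in electronic energy at B3LYP-D3/TZVP in the gas phase (between the molecules of the two sides, each as the data set optimised it on its own) for the hydrogen member, 16.1 kcal/mol, is higher than that for the amino member, 4.5 kcal/mol.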